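I have the step in front of me: `N(c1cc(c(cc1)Cl)C(F)(F)F)C([C@@H]1C[C@H](n2cc(-c3cnc(cc3)NC(=O)C=C)nn2)C[N:5]1CCC[CH2:3][Br:7])=O>>c1c(NC([C@H]2[N+:5]3(CCC[CH2:3]3)C[C@@H](n3cc(nn3)-c3cnc(cc3)NC(=O)C=C)C2)=O)ccc(c1C(F)(F)F)Cl.[Br-:7]`. N5-C3 has to form. C3-Br7 has to break. The drawing shows a ring closure in which an amine displaces bromide from its own chain.

Now I read the surroundings. The reactant holds a saturated five-membered ring with one nitrogen. That nitrogen is N5. It carries a chain of four carbons. C3 is the methylene carbon at the tip of that chain, and it holds Br7. The ring carbon next to N5 bears an amide group, and the amide nitrogen carries an aryl ring with chlorine and a trifluoromethyl group. Another ring carbon bears a triazole, which carries a pyridine with an acrylamide group. In the product N5 has a positive formal charge and four bonds to carbon. The chain and the nitrogen make a second five-membered ring there. Br7 appears as bromide.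

I have five questions. How long is C3-Br7 at the transition state? How close are N5 and C3 there? How much of each bond is present? What is the barrier? Where does the step finish?

I take the breaking bond as my baseline, with C3-Br7 of length 1.95 Å in the path's first minimum. The transition state comes next. The optimised structure shows lengths of 1.96 Å for N5-C3 and 2.57 Å for C3-Br7 at the saddle. For comparison I look at the closed ring, with N5-C3 of length 1.51 Å at the path's product end.

Lengths alone leave my third question open. I note that the bond orders are Wiberg's, from GFN2-xTB. The saddle point carries N5-C3 with a bond order of 0.36 in the transition structure and C3-Br7 with a bond order of 0.51.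

Now the height. For the energies, the scale is gas-phase free energy (1 atm, 298 K, low modes treated after Grimme), from the starting minimum, unless said otherwise. Structures and energies were taken from OrbMol v2, which is a neural network potential. The computation returns a barrier of 31.5 kcal/mol. My last question remains. The step comes out with a reaction energy that comes to 9.5 kcal/mol from the first minimum to the last, the products lying together as an ion pair. The path started from a single starting conformer. The potential was fitted to ωB97M-V/def2-TZVPD. The reaction energy is uphill only because nothing solvates the ions in the gas phase: in a polar solvent such a ring closure runs downhill, to the ammonium salt.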